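Read off the drawing: the azine `C[c:6]1[n:4][n:8][cH:1][n:10][n:2]1` carries a methyl group on C6 and a hydrogen on C1, the alkene `CC(=O)N(C)[CH:9]=[CH2:3]` carries an amide nitrogen and a hydrogen on C9 and has a methylene end at C3, and the product side is `CC(=O)N(C)[C@H:9]1[C@H:1]2[N:8]=[N:4][C@:6](C)([N:2]=[N:10]2)[CH2:3]1`. As drawn, from left to right, this step is a Diels-Alder reaction of an azine with an alkene.

The azine is a six-membered ring of four nitrogens and two carbons, running C6, N4, N8, C1, N10, N2 and back to C6. The amide nitrogen on C9 also holds a methyl group and an acetyl group. Two bonds form: C6-C3 joins the methyl-bearing ring carbon to the methylene end, and C1-C9 joins the ring carbon with the hydrogen to the amide-bearing carbon. No drawn bond is gone. C3-C9 drops to a single bond, as do C6-N2, C6-N4, N8-C1 and N10-C1. N2-N10 and N4-N8 each rise to a double bond. The product is one bicyclic molecule with C1 and C6 as bridgeheads, linked by three two-atom bridges: N4-N8, N2-N10 and C3-C9. The drawing also specifies the configuration at C1, C6 and C9.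

The geometries come from B3LYP-D3(BJ)/def2-SVP and stay the same at both levels; electronic energies in the gas phase are used throughout; each reaction energy is taken between the separate, relaxed molecules of the two sides. From M06-2X/def2-TZVP to ωB97M-V/def2-TZVP this step's reaction energy goes from -16.6 kcal/mol to -19.9 kcal/mol; the shift is -3.3 kcal/mol. For this class (586 counted steps), the median shift is -3.1 kcal/mol and eight of ten fall between -3.7 kcal/mol and -2.6 kcal/mol; this step is among those counted and lies inside that span. For a further step in this class, the class's rule gives its reaction energy at ωB97M-V/def2-TZVP as the one at M06-2X/def2-TZVP less 3.1 kcal/mol; the margin is 0.6 kcal/mol, as far as that span reaches from the median; such a margin covers the move from one level to the other and says nothing of the error left at the second. Applied to this step, the rule turns -16.6 kcal/mol into -19.7 kcal/mol (less 3.1 kcal/mol); the value computed at ωB97M-V/def2-TZVP is -19.9 kcal/mol; the difference, 0.2 kcal/mol, is inside the margin.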